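`CC[C@:7]1(c2ccco2)[CH2:3][C:1](=O)[O:9]1`

The bonds to find are C3-C7 and O9-C1, and beside them C3-C1 and C7-O9: keep these four labels in view as you read the reaction. Here it is as drawn: `CC[C@:7]1(c2ccco2)[CH2:3][C:1](=O)[O:9]1>>CC[C:7](c1ccco1)=[O:9].O=[C:1]=[CH2:3]`. The step drawn here, read from left to right, is a [2+2] cycloreversion of a beta-lactone to a ketene and a carbonyl compound.

What do you start from? The reactant, `CC[C@:7]1(c2ccco2)[CH2:3][C:1](=O)[O:9]1`, has a four-membered ring of three carbons and one oxygen, and that ring carries a carbonyl group. Now walk round it with the labels. C1 is the carbonyl carbon, bonded to the ring oxygen O9 and to C3. C3 is a methylene carbon, bonded to C1 and to C7. C7 is bonded to C3 and to O9.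

What sits on these atoms? C7 is the substituted one: it bears an ethyl group and a furan ring, joined through the furan carbon next to the furan oxygen. The drawing also marks C7 as a stereocentre. C3 bears two hydrogens, and C1 bears its carbonyl oxygen. Neither of them has a carbon substituent outside the ring.

So what has to happen? C3-C7 breaks. O9-C1 breaks in the same step. Two bonds break, the ring is gone, and two molecules stand in its place, each made from a pair of the ring atoms. Which pairs? C7 stays with O9, and C1 stays with C3. C7-O9 rises to a double bond, and that gives the ketone `CC[C:7](=[O:9])c1ccco1`, with the ethyl group and the furan ring still on C7 and the stereocentre gone. C3-C1 rises to a double bond, and that gives `[CH2:3]=[C:1]=O`, in which C1 still carries its oxygen and C3 still bears its two hydrogens.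

And the furan ring? It stands on C7, right beside the reacting atoms, and its own bonds are drawn alike on both sides of the arrow. Along the path, then, you watch the distances C3-C7 and O9-C1.

Counted from the minimum at the reactant end of the path, the energies are electronic, at B3LYP-D3(BJ)/def2-SVP in the gas phase; how far a bond has come is measured by the share made of its change in Wiberg bond order from end to end of the path. The step has a barrier of 44.5 kcal/mol and a reaction energy of +18.4 kcal/mol. At the saddle point C3-C7 measures 2.43 Å (bond order 0.29) and O9-C1 measures 1.55 Å (bond order 0.68). There the two breaking bonds have come 53% of their way on the mean; in its class, 143 steps computed alike, the median is 62% and eight of ten lie between 55% and 68%: this step lies under the lower end of that span. Cut in two at their median reaction energy, +25.4 kcal/mol, these steps part so: the less uphill half has its saddle points at a median of 57%, the other half at 65%: in this class the bonds have come less far at the saddle points of the less uphill steps; this step is of the less uphill half. Three classes, computed alike and ordered by their median reaction energies, each with that median and, behind it, the median of how far the bonds have come at its saddle points: a Curtius rearrangement, 165 steps: -47.7 kcal/mol, 35%; a rearrangement of an isocyanide to a nitrile, 195 steps: -19.3 kcal/mol, 61%; this step's class, 143 steps: +25.4 kcal/mol, 62%. A next step of this step's class has 7 points to allow for around the class's median: eight of ten or more of its steps keep within that; less far the less uphill that next step is. With the geometries unchanged, a better level, ωB97M-V/def2-TZVP, gives this step a barrier of 53.0 kcal/mol and a reaction energy of +22.9 kcal/mol. At ωB97M-V/def2-TZVP the median reaction energy for this step's class would be about +28 kcal/mol in place of +25.4 kcal/mol. At ωB97M-V/def2-TZVP the median reaction energy for the Curtius rearrangement would be about -56 kcal/mol in place of -47.7 kcal/mol.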